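Which bonds change in the step `COc1cccc([C@@H:2]2[CH:9]=[CH:8][CH2:7][S@:5](=O)[O:4]2)c1>>COc1cccc(/[CH:2]=[CH:9]\[CH:8]=[CH2:7])c1.O=[S:5]=[O:4]`, and what barrier does the calculation give for it?

C7-S5 and C2-O4 are the two bonds to break, while C7-C8, C9-C2 and O4-S5 each rise to a double bond and C8-C9 drops to a single bond. As drawn, from left to right, this step is a retro-hetero-Diels-Alder loss of sulfur dioxide from a sultine to a diene.

The reactant holds a six-membered ring that runs from C2 through C9, C8, C7, S5 and O4 and back to C2. C2 is bonded to O4 and C9, and it bears one hydrogen and a benzene ring, which carries a methoxy group meta to C2. C9 and C8 are the two carbons of the ring's double bond, and each bears one hydrogen. C7 is a methylene group between C8 and S5. S5 is bonded to C7 and O4, and it bears a second oxygen through a double bond. That second oxygen has no label and stays on S5 throughout. As drawn, C2 and S5 are both stereocentres.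

The ring opens into two molecules. One is sulfur dioxide, in which S5 bears O4 and the second oxygen. The other is an open-chain diene with its new double bonds at C2-C9 and C7-C8, a methylene end at C7 and the benzene ring on C2. As drawn, the benzene ring and C8 stand cis across C2-C9. At the saddle point the reacting atoms form a ring of six atoms, and the shape is exo.

Electronic energies in the gas phase, barriers from the reactant at its lowest located minimum; both levels on geometries from B3LYP-D3(BJ)/def2-SVP. At B3LYP/def2-SVP this step's barrier is 21.7 kcal/mol, at B3LYP-D3(BJ)/def2-SVP 18.7 kcal/mol: a move by -3.0 kcal/mol. Over 78 steps of the class, computed alike, that change has a median of -0.6 kcal/mol; its middle eight tenths run from -2.1 kcal/mol to +0.3 kcal/mol: this step lies under the lower end of that span. The barrier at B3LYP/def2-SVP with the class's median added came within 1.5 kcal/mol of the barrier at B3LYP-D3(BJ)/def2-SVP in eight of ten or more of these steps: allow for as much on a next step of the class. On this step itself 21.7 kcal/mol with the median added gives 21.1 kcal/mol, 2.4 kcal/mol from the 18.7 kcal/mol at B3LYP-D3(BJ)/def2-SVP: outside that allowance.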